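I start with the drawing: `CC/[CH:5]=[N+:1](/C)[O-:7].CS(=O)(=O)/[CH:4]=[CH:6]/C>>CC[C@@H:5]1[N:1](C)[O:7][C@@H:4](S(C)(=O)=O)[C@@H:6]1C`. C5 carries an ethyl group and one hydrogen, and it is double-bonded to N1. N1 carries a methyl group and O7, and O7 bears the formal negative charge. C4 carries the methylsulfonyl group. C6 carries a methyl group. C4 and C6 are joined by a double bond.

Now the bonds. In the product C5-C6 is a new bond, and O7-C4 is a new bond. Two bonds form. C5-N1 drops to a single bond, and C6-C4 drops to a single bond. In the product, C5, N1, O7, C4 and C6 make a five-membered ring. The step drawn here, read from left to right, is a 1,3-dipolar cycloaddition of a nitrone to an alkene.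

At the saddle point the reacting atoms form a ring of five atoms, and the arrangement is endo, with methylsulfonyl as the reference group. The saddle point and the minima on both sides were optimised at B3LYP-D3(BJ)/def2-SVP. Every other level I use is a single point on those geometries. So I have three questions. How high is the barrier? What is the reaction energy? How far does each number differ from level to level?

Here the level is B3LYP-D3(BJ)/def2-SVP in the gas phase, energies are told in electronic energy and a barrier is measured from the separated molecules, save where something else is named. I begin with the geometry's own level. The calculation gives a barrier that comes to 4.0 kcal/mol above the separated molecules, in electronic energy at B3LYP-D3(BJ)/def2-SVP in the gas phase. For the two sides I get a reaction energy of -34.3 kcal/mol between the separate, relaxed molecules of the two sides, in electronic energy at B3LYP-D3(BJ)/def2-SVP in the gas phase.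

Now I change the basis set and turn to B3LYP-D3(BJ)/def2-TZVP. This single point brings a barrier that comes to 12.7 kcal/mol above the separated molecules, in electronic energy at B3LYP-D3(BJ)/def2-TZVP//B3LYP-D3(BJ)/def2-SVP in the gas phase. The two sides now stand at a reaction energy of -23.2 kcal/mol between the separate, relaxed molecules of the two sides, in electronic energy at B3LYP-D3(BJ)/def2-TZVP//B3LYP-D3(BJ)/def2-SVP in the gas phase. I note the shift. Set against B3LYP-D3(BJ)/def2-SVP, B3LYP-D3(BJ)/def2-TZVP//B3LYP-D3(BJ)/def2-SVP raises the barrier, counted from the separated molecules, by 8.7 kcal/mol; both barriers are in electronic energy in the gas phase.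

Another level comes next: PBE0-D3(BJ)/def2-TZVP. Here I find a barrier that comes to 10.7 kcal/mol above the separated molecules, in electronic energy at PBE0-D3(BJ)/def2-TZVP//B3LYP-D3(BJ)/def2-SVP in the gas phase. The step carries a reaction energy of -31.4 kcal/mol between the separate, relaxed molecules of the two sides, in electronic energy at PBE0-D3(BJ)/def2-TZVP//B3LYP-D3(BJ)/def2-SVP in the gas phase. Again I write down the shift. Set against B3LYP-D3(BJ)/def2-SVP, PBE0-D3(BJ)/def2-TZVP//B3LYP-D3(BJ)/def2-SVP raises the barrier, counted from the separated molecules, by 6.7 kcal/mol; both barriers are in electronic energy in the gas phase.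

What does M06-2X/6-31G(d) put on this step? This single point holds a barrier that comes to 7.2 kcal/mol above the separated molecules, in electronic energy at M06-2X/6-31G(d)//B3LYP-D3(BJ)/def2-SVP in the gas phase. On the two sides I have a reaction energy of -41.2 kcal/mol between the separate, relaxed molecules of the two sides, in electronic energy at M06-2X/6-31G(d)//B3LYP-D3(BJ)/def2-SVP in the gas phase. Set against B3LYP-D3(BJ)/def2-SVP, M06-2X/6-31G(d)//B3LYP-D3(BJ)/def2-SVP raises the barrier, counted from the separated molecules, by 3.2 kcal/mol; both barriers are in electronic energy in the gas phase.

One name remains, with two basis sets. I take ωB97X-D/6-311+G(d,p) and then ωB97X-D/def2-TZVP. With the smaller name of the pair aside, I simply go in that order. The computed step has a barrier that comes to 11.6 kcal/mol above the separated molecules, in electronic energy at ωB97X-D/6-311+G(d,p)//B3LYP-D3(BJ)/def2-SVP in the gas phase. Its two sides stand at a reaction energy of -33.7 kcal/mol between the separate, relaxed molecules of the two sides, in electronic energy at ωB97X-D/6-311+G(d,p)//B3LYP-D3(BJ)/def2-SVP in the gas phase. Set against B3LYP-D3(BJ)/def2-SVP, ωB97X-D/6-311+G(d,p)//B3LYP-D3(BJ)/def2-SVP raises the barrier, counted from the separated molecules, by 7.6 kcal/mol; both barriers are in electronic energy in the gas phase.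

I change the basis set once more. This last single point brings a barrier that comes to 15.2 kcal/mol above the separated molecules, in electronic energy at ωB97X-D/def2-TZVP//B3LYP-D3(BJ)/def2-SVP in the gas phase. I close the list of reaction energies with a reaction energy of -30.2 kcal/mol between the separate, relaxed molecules of the two sides, in electronic energy at ωB97X-D/def2-TZVP//B3LYP-D3(BJ)/def2-SVP in the gas phase. Set against B3LYP-D3(BJ)/def2-SVP, ωB97X-D/def2-TZVP//B3LYP-D3(BJ)/def2-SVP raises the barrier, counted from the separated molecules, by 11.2 kcal/mol; both barriers are in electronic energy in the gas phase.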